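Question: how high is the barrier for the ring closure between `C=[N+](C)[N-]C(C)=O` and `C#CCl`, and how does the number depend on the level at which it is evaluated?

Answer. Start with the groups around the reacting atoms, using the labelled reaction `CC(=O)[N-:2][N+:3](C)=[CH2:4].Cl[C:6]#[CH:7]>>CC(=O)[N:2]1[N:3](C)[CH2:4][CH:7]=[C:6]1Cl`. In `CC(=O)[N-:2][N+:3](C)=[CH2:4]` the atom N2 carries a formal negative charge and is bonded to the carbonyl carbon of an acetyl group. Its neighbour N3 carries a formal positive charge, bears a methyl group and is drawn with a double bond to the methylene carbon C4. In `Cl[C:6]#[CH:7]` the triple bond joins C6, which bears the chlorine, and C7, which bears a hydrogen.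

The product `CC(=O)[N:2]1[N:3](C)[CH2:4][CH:7]=[C:6]1Cl` tells which bonds must change. C4-C7 forms and N2-C6 forms, so the chlorine-bearing carbon ends up next to the acylated nitrogen. C4-N3 drops to a single bond. C7-C6, drawn as a triple bond at the start, is drawn as a double bond in the product. The drawn product contains a ring of five atoms, made of N2, N3, C4, C7 and C6, and both formal charges are gone.

Three questions remain open. How high does the saddle point lie above the two separate molecules? What energy does the ring closure release or cost? How does each answer change when other levels are applied to the same set of optimised structures?

A convention is needed for the energies: what follows is electronic energy at B3LYP-D3(BJ)/def2-SVP in the gas phase wherever nothing else is named, with each barrier counted from the separated molecules.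

At the level of the geometries themselves, the calculation finds a barrier in electronic energy above the separated molecules at B3LYP-D3(BJ)/def2-SVP in the gas phase that comes to 7.9 kcal/mol. For the overall change, the same treatment yields a reaction energy in electronic energy between the separate, relaxed molecules of the two sides at B3LYP-D3(BJ)/def2-SVP in the gas phase that comes to -64.1 kcal/mol.

The other two levels are single points on those structures, taken here one basis set at a time. The next evaluation returns a barrier in electronic energy above the separated molecules at ωB97X-D/6-311+G(d,p)//B3LYP-D3(BJ)/def2-SVP in the gas phase that comes to 13.0 kcal/mol. As for the shift, set against B3LYP-D3(BJ)/def2-SVP, ωB97X-D/6-311+G(d,p)//B3LYP-D3(BJ)/def2-SVP raises the barrier, counted from the separated molecules, by 5.1 kcal/mol, both in electronic energy in the gas phase. The ring closure comes with a reaction energy in electronic energy between the separate, relaxed molecules of the two sides at ωB97X-D/6-311+G(d,p)//B3LYP-D3(BJ)/def2-SVP in the gas phase that comes to -63.6 kcal/mol.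

The remaining evaluation has a barrier in electronic energy above the separated molecules at ωB97X-D/def2-TZVP//B3LYP-D3(BJ)/def2-SVP in the gas phase that comes to 14.6 kcal/mol. Its overall change is a reaction energy in electronic energy between the separate, relaxed molecules of the two sides at ωB97X-D/def2-TZVP//B3LYP-D3(BJ)/def2-SVP in the gas phase that comes to -61.9 kcal/mol. For the shift of this level, set against B3LYP-D3(BJ)/def2-SVP, ωB97X-D/def2-TZVP//B3LYP-D3(BJ)/def2-SVP raises the barrier, counted from the separated molecules, by 6.7 kcal/mol, both in electronic energy in the gas phase.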